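`C[C:3]1=[C:7](c2ccccc2F)[N:6](C)[C:8](=[O:1])[C:4]1=O`

Methyl groups sit on N6 and on C3, an ortho-fluorophenyl group sits on C7, and carbonyl oxygens sit on C8 and C4 in the reaction as drawn: `C[C:3]1=[C:7](c2ccccc2F)[N:6](C)[C:8](=[O:1])[C:4]1=O>>C[C:3](/[C:7](c1ccccc1F)=[N:6]/C)=[C:4]=O.[C-:8]#[O+:1]`. The step drawn here, read from left to right, is a loss of carbon monoxide from a pyrrole-2,3-dione to an imidoylketene. The reactant, `C[C:3]1=[C:7](c2ccccc2F)[N:6](C)[C:8](=[O:1])[C:4]1=O`, is a five-membered ring of one nitrogen and four carbons, in the sequence C3, C7, N6, C8, C4. C3 and C7 share the ring's one carbon-carbon double bond. The two carbonyl carbons C8 and C4 are bonded to each other, with C8 also bonded to N6 and C4 also bonded to C3. O1 is the oxygen on C8. The product side has two molecules. One is `[C-:8]#[O+:1]`, carbon monoxide, made up of C8 and O1: these two atoms are drawn with a triple bond, a formal negative charge on C8 and a formal positive charge on O1. The other is the open-chain `C/[N:6]=[C:7](/[C:3](C)=[C:4]=O)c1ccccc1F`. Two bonds break, N6-C8 and C8-C4, which are the two ring bonds at C8, and the ring is gone on the product side. No bond on the product side joins two atoms that were apart in the reactant. The remaining changes are changes of bond order. N6-C7 rises to a double bond, which makes C7 an imine carbon and N6 an imine nitrogen. C3-C7 drops to a single bond. C4-C3 rises to a double bond, and C4, double-bonded to C3 and to its oxygen, is the central carbon of the ketene unit. All energies are electronic energies in the gas phase; both levels are run on one set of geometries, from B3LYP-D3(BJ)/def2-SVP; by reaction energy is meant the difference between the separate, relaxed molecules of the two sides. From B3LYP-D3(BJ)/def2-SVP to B3LYP-D3(BJ)/def2-TZVP this step's reaction energy goes from 43.3 kcal/mol to 33.6 kcal/mol: the reaction energy shifts by -9.7 kcal/mol. In this class, with 226 steps counted, shifts run from -9.6 kcal/mol to -8.5 kcal/mol in eight cases of ten, with a median of -9.1 kcal/mol; this step, one of those counted, lies under that span. As to a further step of the class, take 9.1 kcal/mol off the value at B3LYP-D3(BJ)/def2-SVP, and the result estimates that step's reaction energy at B3LYP-D3(BJ)/def2-TZVP, usually to within 0.6 kcal/mol (how far that span reaches from its median); what the margin covers is the shift's spread among the counted steps, not the error of either level. This step by the rule: 43.3 kcal/mol less 9.1 kcal/mol comes to 34.2 kcal/mol; the value computed at B3LYP-D3(BJ)/def2-TZVP is 33.6 kcal/mol, a gap of 0.6 kcal/mol, inside the margin; since the margin is the span's longer side, a step beyond the end nearer the median can still lie inside it.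

How often such an estimate holds was counted on some computed cases of the class; for further cases it may hold less often.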